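Student: If a paper quotes a barrier for this cycloaddition, how far does that number depend on the level named beside it?

Tutor: Let us start with the structures. The diene is `O=[N+]([O-])/[CH:6]=[CH:9]/[CH:5]=[CH2:1]`. Its four reacting carbons run C6, C9, C5, C1; the nitro group sits on C6, while C1 is a plain methylene end. The alkene partner is `COC(=O)[CH:3]=[CH2:7]`. Here the methyl ester group sits on C3, and C7 is the unsubstituted methylene end. The product is `COC(=O)[C@H:3]1[C@H:6]([N+](=O)[O-])[CH:9]=[CH:5][CH2:1][CH2:7]1`. Reading across the arrow, C1-C7 forms and C6-C3 forms, so the carbon that bears the nitro group ends up next to the carbon that bears the ester group in a six-membered carbocycle. Within the diene, C1-C5 drops to a single bond, C9-C6 drops to a single bond, and C5-C9 rises to a double bond. In the alkene, C7-C3 drops to a single bond.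

At the saddle point the reacting atoms form a ring of six atoms, the diene is s-cis, and the approach is exo. This saddle point and the minima on both sides of it were optimised at B3LYP-D3(BJ)/def2-SVP; every other level below is a single point on those same structures.

Now your question splits in two. How high is the barrier at the level that produced the structures? And what does each other level make of it?

A convention comes before any energy: unless something else is named, an energy here is an electronic energy at B3LYP-D3(BJ)/def2-SVP in the gas phase, and a barrier is counted from the separated molecules. For this step the optimisation yields an 8.0 kcal/mol barrier in electronic energy above the separated molecules at B3LYP-D3(BJ)/def2-SVP in the gas phase, along with a reaction energy of -47.0 kcal/mol in electronic energy between the separate, relaxed molecules of the two sides at B3LYP-D3(BJ)/def2-SVP in the gas phase.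

Take next the level that shares part of its name with this one. There the calculation finds an 18.5 kcal/mol barrier in electronic energy above the separated molecules at B3LYP/6-31G(d)//B3LYP-D3(BJ)/def2-SVP in the gas phase. Set against the starting level, in electronic energy in the gas phase, the change from B3LYP-D3(BJ)/def2-SVP to B3LYP/6-31G(d)//B3LYP-D3(BJ)/def2-SVP raises the barrier, counted from the separated molecules, by 10.5 kcal/mol.

Then come the two levels of the other family, one basis set after another. With the Pople-type basis set the result is a 12.4 kcal/mol barrier in electronic energy above the separated molecules at M06-2X/6-311+G(d,p)//B3LYP-D3(BJ)/def2-SVP in the gas phase; in electronic energy in the gas phase, the change from B3LYP-D3(BJ)/def2-SVP to M06-2X/6-311+G(d,p)//B3LYP-D3(BJ)/def2-SVP raises the barrier, counted from the separated molecules, by 4.4 kcal/mol.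

The remaining level returns a 14.4 kcal/mol barrier in electronic energy above the separated molecules at M06-2X/def2-TZVP//B3LYP-D3(BJ)/def2-SVP in the gas phase. As for its shift, in electronic energy in the gas phase, the change from B3LYP-D3(BJ)/def2-SVP to M06-2X/def2-TZVP//B3LYP-D3(BJ)/def2-SVP raises the barrier, counted from the separated molecules, by 6.4 kcal/mol.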